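On seeing the two structures, the forecaster thought of a migration onto a carbonyl carbon that should be ready to accept the incoming group. The reactant is `O=C=[CH:7][CH:4]1[C:9](=O)[CH2:3]1`, a three-membered ring made of C4, C9 and C3, with the ketene carbon C7 attached to C4. The product is `O=C=[CH:7][C:9](=O)[CH:4]=[CH2:3]`, an open chain. Between the two drawings the ring bond C9-C3 breaks. C7-C4 breaks as well. C9-C7 forms. C4-C3 rises to a double bond. The four reacting atoms make up a four-membered ring at the saddle point.

The forecaster reasoned that stretching the ring bond at the carbonyl carbon should cost little energy. It reasoned that the ketone oxygen could take up the charge that develops, and that this should make the carbonyl carbon a good landing place for the migrating carbon. The forecaster pictured the flat ketene carbon as bridging its old and its new partner at once, so that the shift would need little reorganisation. The forecaster argued that opening the ring and extending the conjugation should release a good deal of energy, and that the barrier should therefore be moderate. On geometry, the forecaster expected a breaking bond to the migrating carbon that is stretched but not gone, and it expected the forming bond to be somewhat longer than that. The forecaster judged that ring opening and migration would both be in progress at the saddle point, so it expected a central transition state.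

Now the geometry of the saddle point. The calculation gives 2.10 Å for C9-C7 and 2.19 Å for C9-C3 and 1.75 Å for C7-C4 at the transition state. For what follows, by bond order is meant the Wiberg bond order in the IAO basis, by charge the IAO charge, at B3LYP-D3(BJ)/def2-SVP on the data set's geometries. The calculation gives C9-C7 with a bond order of 0.23 at the transition state, next to C9-C3 with a bond order of 0.29 and C7-C4 with a bond order of 0.64. The bond between the two remaining ring carbons comes out as C4-C3 with a bond order of 1.17. On how far each bond has changed: C9-C3 stands at 71% of its change in bond order, and C7-C4 stands at 35% of its change in bond order. For the new bond, C9-C7 stands at 22% of its change in bond order. Over the whole set, the three forming and breaking bonds have made 43% of their change in bond order on average. The calculation also gives a synchronicity of 0.67 at the transition state. The charges at the two ends of the opened ring bond are C9 with a charge of 0.48 e at the transition state and C3 with a charge of -0.50 e.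

Next the energies, and a word on how they are given: the level is B3LYP-D3/TZVP in the gas phase and the energies are given in electronic energy, unless something else is named; a barrier is counted from the reactant as the data set optimised it on its own. The RGD1 data set reports no path followed from this saddle point at a DFT level; it assigned the saddle point to this reaction with a trained classifier; the energies, at B3LYP-D3/TZVP, are the set's own, and the bond orders and charges are ours, at B3LYP-D3(BJ)/def2-SVP on the set's geometries. For the forward step the calculation gives a barrier in electronic energy at B3LYP-D3/TZVP in the gas phase (above the reactant as the data set optimised it on its own) that comes to 58.9 kcal/mol. Between the two sides it gives a -33.0 kcal/mol reaction energy in electronic energy at B3LYP-D3/TZVP in the gas phase (between the molecules of the two sides, each as the data set optimised it on its own). For the way back it gives a reverse barrier of 91.9 kcal/mol in electronic energy at B3LYP-D3/TZVP in the gas phase (above the product as the data set optimised it on its own).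

That leaves the verdicts, item by item. On the barrier: the blind forecast of 32.0 kcal/mol for the barrier in electronic energy at B3LYP-D3/TZVP in the gas phase (above the reactant as the data set optimised it on its own) lies 26.9 kcal/mol under the calculated value. On the new bond to the carbonyl carbon: the blind forecast of 2.15 Å for C9-C7 at the transition state is 0.05 Å longer than the calculated value and counts as a hit. On the bond that the ketene carbon gives up: the forecast of 1.98 Å for C7-C4 is 0.23 Å longer than the calculated value. On the look of the saddle point: the blind forecast that the transition state would be central holds: this is a central transition state.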